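Bonds to account for in `C(=C\C(c1c(c2ccoc2c([c:4]1[O-:2])CC=C)OC)=O)/c1ccccc1.C[CH2:6][Br:8]>>COc1c2c(c([c:4](c1C(/C=C/c1ccccc1)=O)[O:2][CH2:6]C)CC=C)occ2.[Br-:8]`: O2-C6 forms, C6-Br8 breaks. As drawn, the step is a substitution of halide by an aryloxide. Reading the substrate: C4 carries O2, and the formal minus charge stands on O2. One ring neighbour of C4 bears the allyl group, and the other bears the carbonyl side chain that ends in a phenyl ring. The same ring also carries a methoxy group and is fused to the furan ring. In the bromoethane, C6 is the methylene carbon and carries Br8. On the product side the ethyl group sits on O2, and the formal minus charge stands on Br8, now a bromide ion.

Open questions for this one saddle point: how high is it, does that number move with the kind of energy, and does it move with the zero of the count?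

For the numbers, values are gas-phase electronic energy, counted from the separated molecules, save where noted. Behind energies and geometries stands OrbMol v2, a neural network potential. The calculation gives the step a barrier that comes to 3.2 kcal/mol above the isolated molecules, in electronic energy. The path began from one starting conformer.

Now the kind of energy, going on from that bare electronic number. Low modes after Grimme: each vibration's entropy lies between that of a harmonic oscillator and that of a free rotor, the softer the vibration the closer to the rotor, while zero-point energy and enthalpy stay harmonic. In free energy the step has a barrier that comes to 17.2 kcal/mol above the isolated molecules, in free energy (298 K and 1 atm, low modes after Grimme). Free energy instead of electronic energy raises the barrier measured from the separated molecules by 14.0 kcal/mol.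

From where is the barrier counted? Two partners offer two candidates: the separate molecules, and the minimum they form together on the reactant side. The second zero gives a barrier that comes to 15.2 kcal/mol above the complex of the two partners, in electronic energy. Counting from the complex of both partners instead of the separated molecules puts 12.0 kcal/mol on the electronic barrier. The free-energy counterpart is a barrier that comes to 16.3 kcal/mol above the partners' complex, in free energy. The potential approximates ωB97M-V/def2-TZVPD.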